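Which groups sit on or next to the reacting atoms? That much the drawing settles. In `C[C@:8]12[N:11]=[N:10][C@H:4]([N:5]=[N:7]1)[C:3](C)=[C:6]2CO` the bridgehead C8 carries a methyl group and the bridgehead C4 a hydrogen. Three bridges join them: N7 and N5, N11 and N10, C6 and C3, each pair drawn with a double bond. C3 carries a methyl group, and C6 carries the group that varies: hydroxymethyl here, trifluoromethyl in `CC1=C(C(F)(F)F)[C@]2(C)N=N[C@H]1N=N2`.

The reaction to judge is `C[C@:8]12[N:11]=[N:10][C@H:4]([N:5]=[N:7]1)[C:3](C)=[C:6]2CO>>C[c:8]1[n:11][n:10][cH:4][c:3](C)[c:6]1CO.[N:5]#[N:7]`. C8-N7 and N5-C4 break, and dinitrogen leaves. The product `C[c:3]1[cH:4][n:10][n:11][c:8](C)[c:6]1CO` is a six-membered ring. C6 breaks no bond of its own, and it stands next to C8, which loses N7. C4 stands two bonds from C6.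

What should a change on C6 do to the barrier? The forecaster reasoned that the hydroxyl hydrogen could fold back onto N7 or N11 in the cage. The forecaster expected that contact to stabilise the reactant and to be partly lost at the transition state. The trifluoromethyl group would offer no such contact. Its inductive pull was thought to destabilise the reactant slightly. The forecaster also expected the flattening ring at the transition state to ease the pressure between this group and the methyl groups on C8 and C3. The forecaster concluded that the trifluoromethyl member would have the lower barrier, and it judged how wide the gap would be.

Barriers are counted from the reactant at its lowest located minimum; unless something else is named they are given in electronic energy, in the gas phase, at ωB97M-V/def2-TZVP//B3LYP-D3(BJ)/def2-SVP. The blind forecast that the trifluoromethyl member would have the lower barrier holds: the barrier in electronic energy above the reactant at its lowest located minimum at ωB97M-V/def2-TZVP//B3LYP-D3(BJ)/def2-SVP in the gas phase for the trifluoromethyl member, 2.1 kcal/mol, is lower than that for the hydroxymethyl member, 3.9 kcal/mol. On the size of the difference, the blind forecast of 1.5 kcal/mol for the gap by which the trifluoromethyl member would lie below the other, both barriers taken in electronic energy above the reactant at its lowest located minimum at ωB97M-V/def2-TZVP//B3LYP-D3(BJ)/def2-SVP in the gas phase, came out 0.3 kcal/mol too small, which counts as a hit. Stated from the other side, the barrier in electronic energy above the reactant at its lowest located minimum at ωB97M-V/def2-TZVP//B3LYP-D3(BJ)/def2-SVP in the gas phase of the hydroxymethyl member lies 1.8 kcal/mol above that of the trifluoromethyl member.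

Does the group on C6 pull the two breaking bonds apart at the transition state? C8-N7 is the bond to ask about, with N5-C4 as its counterpart. By bond order is meant the Wiberg bond order in the IAO basis, at B3LYP-D3(BJ)/def2-SVP. C8-N7 at the transition state of the hydroxymethyl member, 1.70 Å, and N5-C4, 1.68 Å, are about the same, and at the transition state of the hydroxymethyl member, C8-N7 and N5-C4 are about equally far along. C8-N7 at the transition state of the trifluoromethyl member, 1.69 Å, and N5-C4, 1.68 Å, are about the same, and at the transition state of the trifluoromethyl member, C8-N7 and N5-C4 are about equally far along. Set side by side, the two members are about the same in the C8-N7 distance, the N5-C4 distance, the share of its change in bond order that C8-N7 has made and the share of its change in bond order that N5-C4 has made, all at the transition state.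

Where on the path do these saddle points stand? The transition state is early in both members.

And where does the step end? The reaction energy in electronic energy between the separate, relaxed molecules of the two sides at ωB97M-V/def2-TZVP//B3LYP-D3(BJ)/def2-SVP in the gas phase for the trifluoromethyl member, -59.1 kcal/mol, and that for the hydroxymethyl member, -59.7 kcal/mol, are about the same.

One more question concerns the level used for the geometries, where the barrier in electronic energy above the reactant at its lowest located minimum at B3LYP-D3(BJ)/def2-SVP in the gas phase for the hydroxymethyl member, 3.1 kcal/mol, is higher than that for the trifluoromethyl member, 1.4 kcal/mol.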